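`[CH:9]#[N+:1][S-:5].c1ccc([C:6]2=[CH:8]CCC2)nc1>>c1ccc([C@@:6]23CCC[C@@H:8]2[CH:9]=[N:1][S:5]3)nc1`

`[CH:9]#[N+:1][S-:5].CC(C)[C:6]1=[CH:8]CCC1>>CC(C)[C@@:6]12CCC[C@@H:8]1[CH:9]=[N:1][S:5]2`

Read from left to right, both reactions drawn here are of one class: each is a 1,3-dipolar cycloaddition of a nitrile sulfide to an alkene.

The single change between the two structures is the group on C6 of the alkene. The 2-pyridyl member carries a pyridine ring there, joined through the ring carbon next to the ring nitrogen; the isopropyl member carries a three-carbon group, joined through its central carbon, which bears two methyl groups. C6 is one of the two alkene carbons, so in each member the group sits directly on an atom that gains a bond. The rest of the two drawings is identical. The nitrile sulfide is the parent one: a chain of C9, N1 and S5 with one hydrogen on C9, a triple bond C9-N1, a formal positive charge on N1 and a formal negative charge on S5. The alkene is a cyclopentene, and C8 carries one hydrogen. Two bonds form, C9-C8 and S5-C6, and none breaks. C8-C6 drops to a single bond, and C9-N1 is drawn double in the product. Each product holds a five-membered ring of C6, C8, C9, N1 and S5, fused to the carbocycle along C8-C6. In it, C6 is bonded to S5, C8, a ring methylene and the varied group.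

Either member's barrier starts from the separated molecules; at 1.0 kcal/mol or less a gap counts as too close to call; electronic energy and the gas phase hold for every barrier here; the geometries come from B3LYP-D3(BJ)/def2-SVP for both levels.

For the 2-pyridyl member the barrier at M06-2X/def2-TZVP is 8.0 kcal/mol, for the isopropyl member it is 10.3 kcal/mol; the 2-pyridyl member's is the lower by 2.3 kcal/mol.

The barriers at ωB97M-V/def2-TZVP are 7.1 kcal/mol for the 2-pyridyl member and 9.5 kcal/mol for the isopropyl member; between the two lies a gap of 2.4 kcal/mol, the 2-pyridyl member being the lower.

Going from M06-2X/def2-TZVP to ωB97M-V/def2-TZVP, the barrier of the 2-pyridyl member moves by -0.9 kcal/mol, that of the isopropyl member by -0.8 kcal/mol: the gap (the isopropyl member's barrier less the 2-pyridyl member's) goes from +2.3 kcal/mol to +2.4 kcal/mol and so moves by 0.1 kcal/mol.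

With 1,039 pairs of 586 reactions of this class counted, a barrier's move has a median size of 1.3 kcal/mol, a gap's move one of 0.3 kcal/mol, and eight of ten gaps move by no more than 0.5 kcal/mol; of the 696 pairs whose gap is called at M06-2X/def2-TZVP, the order is kept at ωB97M-V/def2-TZVP by 641, turned round by none and too close to call for 55; the count holds this pair too.

Where a further pair of the class comes in, what the gap is at M06-2X/def2-TZVP serves as the estimate at ωB97M-V/def2-TZVP, and 0.5 kcal/mol is what eight of ten keep within; the barriers themselves move at least twice as far: 1.3 kcal/mol in the median against 0.3 kcal/mol; none of these numbers says how accurate either level is.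

This pair's gap moves by 0.1 kcal/mol, within the 0.5 kcal/mol that eight of ten keep; the 2-pyridyl member has the lower barrier at M06-2X/def2-TZVP and at ωB97M-V/def2-TZVP alike: the order holds.

How often such an estimate holds was counted on some computed cases of the class; for further cases it may hold less often.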